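On the reactant side stand an azide that carries a cyanomethyl group on one terminal nitrogen and a terminal alkyne that carries a trimethylsilyl group on one carbon and a hydrogen on the other; the whole change is drawn as `N#CC[N:9]=[N+:2]=[N-:6].C[Si](C)(C)[C:8]#[CH:7]>>C[Si](C)(C)[c:8]1[n:9](CC#N)[n:2][n:6][cH:7]1`. The product is a triazole, a ring of five atoms that holds three nitrogens and two carbons. Two bonds form, N9-C8 and N6-C7, and none breaks. In the calculation, at the reactant end of the path the two partners lie side by side in one complex.

In the order reactant end of the path, transition state, product end, the bonds that change have these Wiberg orders (IAO basis, at B3LYP-D3(BJ)/def2-SVP): N9-C8 0.00, 0.23, 1.24; N6-C7 0.00, 0.39, 1.36; N2-N6 2.35, 2.06, 1.54; C8-C7 2.91, 2.51, 1.50. A synchronicity of 1 would mean that the bonds that form or break (N9-C8 and N6-C7) have all gone through the same share of their change in bond order at the transition state; it is 0.79, and the bonds that only change their order are not counted in it.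

Again reactant end, transition state, product end of the path: the labelled atoms' IAO charges, at B3LYP-D3(BJ)/def2-SVP, in e: N9 -0.29, -0.23, 0.03; N2 0.34, 0.19, -0.12; N6 -0.14, -0.14, -0.18; C8 -0.32, -0.27, -0.25; C7 -0.20, -0.17, -0.09. N2 is the central nitrogen of the azide, drawn with a formal positive charge between N9, which bears the cyanomethyl group, and the terminal N6, which is drawn with a formal negative charge. According to the computed charges, the largest shift toward negative charge among the labelled atoms on the way to the transition state is N2's: 0.15 e. In the drawn triazole N2 is a ring nitrogen with neither a formal charge nor a substituent, still flanked by its two nitrogen neighbours. Of the whole shift in charge on the labelled atoms the larger part lies after the transition state. For the ring closure of the azide onto the silyl alkyne the calculation finds a 17.9 kcal/mol barrier in electronic energy above the separated molecules at ωB97M-V/def2-TZVP//B3LYP-D3(BJ)/def2-SVP in the gas phase.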